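Beside the metal I see three groups, and the step puts them in view: `[Pd+:6]([c:3]1c(onc1C(=O)N1CCC(CC1)O)-c1ccc(cc1)C(F)(F)F)(<-[P:5](C(C)(C)C)(C(C)(C)C)C(C)(C)C)<-[OH:2][B-:4](O)([c:1]1ccc(F)cc1)O>>[Pd:6]([c:3]1c(noc1-c1ccc(C(F)(F)F)cc1)C(N1CCC(O)CC1)=O)(<-[OH:2][B:4](O)O)(<-[P:5](C(C)(C)C)(C(C)(C)C)C(C)(C)C)[c:1]1ccc(cc1)F`. I read them in turn. C3 belongs to an isoxazole ring, which carries a phenyl ring with a trifluoromethyl group and an amide of hydroxypiperidine. O2 is a hydroxyl oxygen on Pd6 and also on B4. P5 is the third contact. The phosphine is tri-tert-butylphosphine, bound through P5. B4 holds four groups: O2, two further hydroxyls and C1 of a fluorophenyl ring. I count a negative charge on B4 and a positive charge on Pd6. The step is the transmetalation of an aryl boronate to palladium. Pd6-C1 forms and C1-B4 breaks. Energies and geometries were taken from the neural network potential OrbMol v2. C1 already touches Pd6 at the start, though the drawing shows no bond between the two.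

The forecaster read palladium as a cationic centre held by the phosphine, the ring carbon and the bridging oxygen, with a loose contact to the ipso carbon C1. That contact already placed the migrating carbon in the open site opposite the phosphine, so the forecaster thought little reorganisation was needed. The electron-rich borate offered its aryl group as a good nucleophile toward the electrophilic metal, and the forecaster took that as the sign of an easy step. The cost, in this thinking, lay in the strained four-membered ring and in tilting the aryl ring upright at C1, while the strong donor opposite the forming bond kept the barrier from vanishing. At the transition state the forecaster pictured C1 almost bonded to palladium and the carbon-boron bond well stretched, with boron beginning to flatten. Neutralising the charges and gaining a strong metal-carbon bond looked set to outweigh the lost carbon-boron bond, and the gas phase seemed to favour that quenching, so the forecaster foresaw a clearly downhill step.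

Now I turn to the calculation. The potential imitates ωB97M-V in def2-TZVPD. I start with the energy. Values are gas-phase electronic energy, counted from the starting minimum. The path climbs through a saddle point 7.1 kcal/mol above the start. The path started from a single initial conformer. For the barrier the forecast was 8.0 kcal/mol, 0.9 kcal/mol too high. The end lies 6.1 kcal/mol below the start. For the end minus the start the guess came to -20.0 kcal/mol, 13.9 kcal/mol too low. I also note a return barrier of 13.2 kcal/mol.

Next I follow the atoms around the metal. What happens to the forming bond? Pd6-C1 passes from 2.36 Å through 2.14 Å at the transition state to 2.03 Å. For the forming bond at the saddle point the forecast came to 2.20 Å, 0.06 Å too long. And the bond to boron? C1-B4 is 1.65 Å in the first minimum and 1.97 Å at the saddle point. The guess for the breaking bond at the saddle point, 1.90 Å, ended up 0.07 Å too short. What does boron do with its oxygens? The total of the angles between the oxygens at B4 is 329° in the first minimum, 342° in the transition state and 360° in the second minimum. At the saddle point B4-O2 stands at 1.47 Å; it is 1.54 Å in the first minimum and 1.40 Å in the second minimum. Where do the groups stand around the metal? At the saddle point C1 stands opposite P5, and O2 opposite C3. In the first minimum the angle C3-Pd6-O2 is 164°, at the saddle point 162°, in the second minimum 161°. Do the other two contacts move? In the first minimum Pd6-C3 is 1.96 Å, at the transition state 1.97 Å, in the second minimum 1.96 Å. In the first minimum Pd6-O2 is 2.14 Å, at the transition state 2.18 Å. One boundary remains for me to set down. The other steps of the cycle were left out.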